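`C[C:9]#[N+:3][N-:2][C:6](c1ccc([N+](=O)[O-])cc1)=[O:5]`

Which bonds change between which atoms in the step below, and where does its computed barrier stand within its class? Read off the drawing, a methyl group sits on C9 and a phenyl ring bearing a para nitro group sits on C6 in `C[C:9]#[N+:3][N-:2][C:6](c1ccc([N+](=O)[O-])cc1)=[O:5]>>C[c:9]1[n:3][n:2][c:6](-c2ccc([N+](=O)[O-])cc2)[o:5]1`. As drawn, from left to right, this step is a ring closure of an N-acyl nitrile imine to a 1,3,4-oxadiazole.

The reactant `C[C:9]#[N+:3][N-:2][C:6](=[O:5])c1ccc([N+](=O)[O-])cc1` holds an open chain of five atoms, C9, N3, N2, C6 and O5, in that sequence. C9 is triply bonded to N3; N3 carries a formal positive charge and N2 a formal negative charge; N2 is singly bonded to C6; C6 is doubly bonded to O5. C9 and O5 are the two ends of this chain, and neither N3 nor N2 carries a substituent. The new bond C9-O5 forms between these two ends, and it is the one bond that the drawing adds. C9-N3, triple in the reactant, is drawn double in the product. N2-C6 rises to a double bond. C6-O5 drops to a single bond. The formal charges on N3 and N2 are absent from the drawn product `C[c:9]1[n:3][n:2][c:6](-c2ccc([N+](=O)[O-])cc2)[o:5]1`. The product contains a five-membered ring. In that ring O5 lies between C9 and C6, and N3 and N2 are the two adjacent ring nitrogens.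

Barriers are told in electronic energy, at B3LYP-D3(BJ)/def2-SVP; a solvent model enters by single points alone, on the geometries optimised in the gas phase; as its zero a barrier has the reactant at its lowest located minimum. This step's barrier is 7.2 kcal/mol in the gas phase and 8.0 kcal/mol in a conductor-like polarizable continuum model of toluene, a shift of +0.8 kcal/mol with the change of medium. Among the steps counted for the class, 134 in all, eight of ten shifts lie from +0.3 kcal/mol to +1.0 kcal/mol, around a median of +0.8 kcal/mol; this step belongs to those counted and lies within that span. For a further step that belongs to this class, to get the barrier in the conductor-like model of toluene, add 0.8 kcal/mol to the one in the gas phase; the margin that goes with the estimate is 0.5 kcal/mol (so far does the span reach from its median); that margin is on the change of medium alone; the margin of this class is larger than half of its median shift (0.5 kcal/mol against 0.8 kcal/mol): in eight of ten counted steps the barrier shifts the same way, by +0.3 kcal/mol at one end and +1.0 kcal/mol at the other. For the step at hand, 7.2 kcal/mol plus 0.8 kcal/mol gives 8.0 kcal/mol, the very value computed in the conductor-like model of toluene, to the tenth; had nothing been added, 0.8 kcal/mol would lie between the two.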